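In `Clc1cccc([C:8]2=[CH:7][CH2:1][S:6][CH:2]=[CH:5]2)c1>>Clc1cccc(/[C:8]([CH:7]=[CH2:1])=[CH:5]/[CH:2]=[S:6])c1`, the bond S6-C1 has to be broken, and no bond has to be made between atoms that are apart in the reactant. As drawn, from left to right, this step is a six-electron ring opening of a 2H-thiopyran, in which the bond from sulfur to the saturated ring carbon breaks, to an open-chain thiocarbonyl compound with a cis middle double bond. The reactant holds a six-membered ring of five carbons and one sulfur, running S6, C1, C7, C8, C5, C2 and back to S6. Sulfur is bonded to the methylene carbon C1 and to C2. The ring has its two double bonds at C7-C8 and C5-C2. C7, C5 and C2 each bear one hydrogen, C1 bears two, and C8 bears the meta-chlorophenyl group, the one substituent on the ring. With S6-C1 broken, C1-C7 rises to a double bond, C7-C8 drops to a single bond, C8-C5 rises to a double bond, C5-C2 drops to a single bond, and S6-C2 rises to a double bond. The new chain has a methylene end at C1 and a thiocarbonyl end at C2, where S6 is now bonded to one carbon alone. On geometries from B3LYP-D3(BJ)/def2-SVP throughout: electronic energies in the gas phase, with barriers from the reactant at its lowest located minimum. The barrier of this step: 22.9 kcal/mol at B3LYP-D3(BJ)/def2-SVP; 31.0 kcal/mol at ωB97M-V/def2-TZVP; the move, +8.1 kcal/mol. The moves of 290 steps computed alike in its class have the median +8.0 kcal/mol; eight of ten moves range from +7.2 kcal/mol to +8.5 kcal/mol: this step lies inside that span. What carries over to a next step computed alike is the barrier at B3LYP-D3(BJ)/def2-SVP plus the class's median, with an allowance of 0.8 kcal/mol, as an estimate of the barrier at ωB97M-V/def2-TZVP: among the steps counted the allowance covered eight of ten or more. If nothing is added, this step's barrier at B3LYP-D3(BJ)/def2-SVP is 8.1 kcal/mol off the one at ωB97M-V/def2-TZVP; the sum with the median, 30.9 kcal/mol, is 0.1 kcal/mol off, within the allowance. The 290 steps counted include this step.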